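`c1ccc(O[C:1](/[CH:3]=[CH:7]\[CH:6]=[CH2:2])=[CH2:4])cc1`

The one group that differs stands on C1: a phenoxy group, bound through its oxygen, in `[CH2:2]=[CH:6]/[CH:7]=[CH:3]\[C:1](=[CH2:4])Oc1ccccc1`, and a carbamoyl group, bound through its carbonyl carbon, in `[CH2:2]=[CH:6]/[CH:7]=[CH:3]\[C:1](=[CH2:4])C(N)=O`. Everything else is shared. Each reactant has a chain of six carbons with three double bonds, and both ends of the chain, C2 and C4, are plain methylene ends. Each product is a ring of six carbons with two double bonds.

Which bonds change? C2-C4 forms. C1 is joined to C4, so the varied group stands next to an atom that gains a bond. At C1 itself, C1-C4 drops to a single bond and C3-C1 rises to a double bond; further along the chain, C7-C3 and C2-C6 drop to single bonds and C6-C7 rises to a double bond.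

What might the group do to the barrier? The forecaster reasoned that the carbamoyl group would conjugate strongly with the triene and stabilise the open reactant. It expected part of that stabilisation to be paid back as the amide twisted at the transition state. The forecaster thought that the phenoxy group would stabilise the open triene less. A donor on C1 should feed electron density into the closing ring. The forecaster concluded that the phenoxy member would have the lower barrier, and it guessed a definite size for the gap.

Energies now need their footing: unless something else is named, an energy here is an electronic energy at ωB97M-V/def2-TZVP on geometries from B3LYP-D3(BJ)/def2-SVP in the gas phase, and a barrier is counted from the reactant at its lowest located minimum. The blind forecast that the phenoxy member would have the lower barrier does not hold: the barrier in electronic energy above the reactant at its lowest located minimum at ωB97M-V/def2-TZVP//B3LYP-D3(BJ)/def2-SVP in the gas phase for the phenoxy member, 29.3 kcal/mol, is higher than that for the carbamoyl member, 28.0 kcal/mol. As for the size of the gap, the blind forecast of 2.0 kcal/mol for the gap by which the phenoxy member would lie below the other, both barriers taken in electronic energy above the reactant at its lowest located minimum at ωB97M-V/def2-TZVP//B3LYP-D3(BJ)/def2-SVP in the gas phase, came out 3.3 kcal/mol too large. Between the two members, the barrier in electronic energy above the reactant at its lowest located minimum at ωB97M-V/def2-TZVP//B3LYP-D3(BJ)/def2-SVP in the gas phase of the carbamoyl member lies 1.3 kcal/mol below that of the phenoxy member.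

What do the two transition states look like? Bonding there is measured in one way throughout: the bond orders are of Wiberg's kind, in the IAO basis, at B3LYP-D3(BJ)/def2-SVP. The bond to ask about is C2-C4, the one new bond, with its end at C4 next to the varied group. The share of its change in bond order that C2-C4 has made at the transition state of the phenoxy member, 41%, and that at the transition state of the carbamoyl member, 40%, are about the same.

Where does each transition state sit between reactant and product? The transition state of the phenoxy member is central, while the transition state of the carbamoyl member is early.

Where does the step end? The reaction energy in electronic energy between the separate, relaxed molecules of the two sides at ωB97M-V/def2-TZVP//B3LYP-D3(BJ)/def2-SVP in the gas phase for the phenoxy member, -21.7 kcal/mol, is higher than that for the carbamoyl member, -22.9 kcal/mol.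

The pair of barriers can be read once more at the level used for the geometries. There, the barrier in electronic energy above the reactant at its lowest located minimum at B3LYP-D3(BJ)/def2-SVP in the gas phase for the carbamoyl member, 24.3 kcal/mol, is lower than that for the phenoxy member, 26.9 kcal/mol.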